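`C1CC1[C:3]([CH:7]=[CH2:5])=[O:9].C1C[CH:4]=[CH:8]1`

The forecaster pictured, on seeing the two structures, an enone that would lend four atoms to a new ring and a cyclobutene that would lend two. It reasoned that the enone should be the electron-poor side and that the four-membered alkene would bring only an unactivated double bond. The forecaster judged the electronic match between them to be a weak one, so it expected the climb from the complex to be a hard one. The cyclopropyl group on C3 was thought to feed some electron density into the carbonyl group, and the forecaster expected that to push the barrier up a little further. It thought that the relief of the small ring would help the products but would do little at the saddle point. For the geometry, the forecaster argued that the alkene carbon would attack the vinyl terminus readily, while the carbonyl oxygen should be a poor partner for a plain alkene carbon. The carbon-carbon contact was therefore expected to be the shorter of the two and the carbon-oxygen contact the longer. From those two distances the forecaster inferred a saddle point that would be central on the way from reactants to product.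

Let us put the names on the board before we go on: partner A is `[CH2:5]=[CH:7][C:3](=[O:9])C1CC1`, which bears C3, C5, C7 and O9, and partner B is `[CH:4]1=[CH:8]CC1`, which bears C4 and C8. The whole change reads `C1CC1[C:3]([CH:7]=[CH2:5])=[O:9].C1C[CH:4]=[CH:8]1>>C1CC1[C:3]1=[CH:7][CH2:5][C@H:8]2CC[C@H:4]2[O:9]1`. As drawn, C5-C8 forms and O9-C4 forms, and that closes a six-membered ring that shares an edge with the four-membered one. Within it C7-C3 rises to a double bond, while C5-C7, C3-O9 and C8-C4 each drop to a single bond.

Now we turn to the optimised saddle point, where the reacting atoms form a ring of six in the endo arrangement. We begin with the carbon-carbon contact, and the structure has C5-C8 measuring 1.99 Å at the transition state. The forecast of 2.15 Å for C5-C8 came out 0.16 Å too long. Next we look across the ring to the oxygen end, where we find O9-C4 measuring 2.27 Å. On this second distance, the forecast of 2.55 Å for O9-C4 came out 0.28 Å too long.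

How high is the climb? We need a convention before any energy goes on the board: what follows is free energy (low modes after Grimme, 1 M) at ωB97M-V/def2-TZVP on geometries from B3LYP-D3(BJ)/def2-SVP in the gas phase wherever nothing else is named, with each barrier counted from the complex of the two partners. With that settled, the calculation gives a barrier of 26.5 kcal/mol in free energy (low modes after Grimme, 1 M) above the complex of the two partners at ωB97M-V/def2-TZVP//B3LYP-D3(BJ)/def2-SVP in the gas phase. The blind forecast of 31.0 kcal/mol for the barrier in free energy (low modes after Grimme, 1 M) above the complex of the two partners at ωB97M-V/def2-TZVP//B3LYP-D3(BJ)/def2-SVP in the gas phase came out 4.5 kcal/mol too high.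

What remains is where on the path this saddle point stands, and for that we count bonding. A word on the bookkeeping: charges are IAO charges and bond orders are Wiberg bond orders in the IAO basis, at B3LYP-D3(BJ)/def2-SVP. For the carbon-carbon bond, C5-C8 has covered 48% of the way to its product bond order at the transition state. For the bond to oxygen, O9-C4 has covered 25% of the way to its product bond order. Over the pair, the two forming bonds have made 37% of their change in bond order on average. As to position, the blind forecast that the transition state would be central does not hold: this is an early transition state.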